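In `C=C[N:1]=[N+:4]=[N-:2].CC/[CH:7]=[CH:3]/C=O>>C=C[N:1]1[N:4]=[N:2][C@H:3](C=O)[C@H:7]1CC`, the bonds to be made are N1-C7 and N2-C3, and the double bonds to be given up are N1-N4 and C7-C3. As drawn, from left to right, this step is a 1,3-dipolar cycloaddition of an azide to an alkene.

The azide is a chain of three nitrogen atoms, N1, N4 and N2, with N4 in the middle. N1 is the inner end of the chain: it carries a vinyl group and is joined to N4 by a double bond. N2 is the outer end: it is joined to N4 by a double bond and bears no further substituent. The drawn structure has a formal positive charge on N4 and a formal negative charge on N2. The alkene partner is an unsaturated aldehyde of five carbon atoms. Its double bond, C7-C3, is drawn trans. C3 carries the aldehyde group and one hydrogen atom, and C7 carries an ethyl group and one hydrogen atom.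

The two ends of the azide chain add across the alkene. N1 bonds to C7, the carbon with the ethyl group, and N2 bonds to C3, the carbon with the aldehyde group. N1-N4 drops to a single bond, and C7-C3 drops to a single bond. N4-N2 is drawn as a double bond on both sides of the arrow. Every atom of the two reactants is kept.

The new feature of the product is a five-membered ring of three nitrogen atoms and two carbon atoms, with no formal charge on any atom. N1 keeps the vinyl group, and the ring carbons C3 and C7 keep the aldehyde and ethyl groups and are now stereocentres, each drawn with a defined configuration.

Both barriers count from the separated molecules, at B3LYP-D3(BJ)/def2-SVP in the gas phase, with geometries and harmonic frequencies of that level; in this class two molecules meet at the saddle point. Zero-point energy is what a molecule's vibrations keep at absolute zero; a barrier takes in its change from starting point to saddle point. In electronic energy 12.1 kcal/mol, with zero-point energy 13.1 kcal/mol: this reaction's correction comes to +1.0 kcal/mol. 470 reactions counted for the class: a median correction of +1.1 kcal/mol, four in five between +0.9 kcal/mol and +1.4 kcal/mol. Among these reactions a correction of +1.1 kcal/mol brought the electronic barrier to the one with zero-point energy, within a margin of 0.3 kcal/mol, in at least four cases in five. For this reaction the sum is 13.2 kcal/mol, the computed barrier 13.1 kcal/mol: a gap of 0.1 kcal/mol, inside the margin.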